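Which bonds have to be made and broken in `C/[N:7]=[C:8](c1ccoc1)/[CH:4]=[CH:9]\[O:1][SiH:6](C)C>>C[N:7](/[C:8](c1ccoc1)=[CH:4]\[CH:9]=[O:1])[SiH:6](C)C`? N7-Si6 is the new bond, and O1-Si6 breaks. The silicon carries two methyl groups and a hydrogen, and it takes them along from O1 to N7. In the chain between those two atoms, C8-C4 rises to a double bond and C9-O1 rises to a double bond, while N7-C8 drops to a single bond and C4-C9 drops to a single bond. The furan ring stands on C8 and keeps its bonds on both sides of the arrow.

The step drawn here, read from left to right, is a 1,5-shift of a silyl group from oxygen to nitrogen.

What has to be known before a figure for this step can be quoted? To begin with, where the structures come from: the saddle point and the minima on both sides were optimised at B3LYP-D3(BJ)/def2-SVP. Every other level here is a single point on those geometries. That leaves open questions. If another level is put on these same geometries, what happens to the barrier? Does a change of basis set shift it by a different amount from a change of functional? On which side of zero does the reaction energy land at each level?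

A barrier is always a barrier at some level. For this step, barriers are counted from the reactant at its lowest located minimum; unless something else is named they are given in electronic energy, in the gas phase, at B3LYP-D3(BJ)/def2-SVP.

The shifts come ahead of the barriers themselves. Begin with the name that differs from the geometry's own by its dispersion term alone. What does that change do? Set against B3LYP-D3(BJ)/def2-SVP, B3LYP/def2-SVP//B3LYP-D3(BJ)/def2-SVP moves the barrier, counted from the reactant at its lowest located minimum, by 0.7 kcal/mol, which counts as about the same, both in electronic energy in the gas phase.

Now restore the dispersion term and change the basis set alone. Set against B3LYP-D3(BJ)/def2-SVP, B3LYP-D3(BJ)/def2-TZVP//B3LYP-D3(BJ)/def2-SVP moves the barrier, counted from the reactant at its lowest located minimum, by 0.6 kcal/mol, which counts as about the same, both in electronic energy in the gas phase.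

The last name changes functional and basis set at once. Set against B3LYP-D3(BJ)/def2-SVP, PBE0-D3(BJ)/def2-TZVP//B3LYP-D3(BJ)/def2-SVP lowers the barrier, counted from the reactant at its lowest located minimum, by 1.4 kcal/mol, both in electronic energy in the gas phase.

Those are differences. What are the barriers themselves, taken in the same order of levels? On the geometries optimised at B3LYP-D3(BJ)/def2-SVP, the saddle point's and those of the minima on both sides, the barrier in electronic energy above the reactant at its lowest located minimum in the gas phase comes to 3.6 kcal/mol at B3LYP-D3(BJ)/def2-SVP, 4.4 kcal/mol at B3LYP/def2-SVP, 4.3 kcal/mol at B3LYP-D3(BJ)/def2-TZVP and 2.2 kcal/mol at PBE0-D3(BJ)/def2-TZVP.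

Now the two ends of the step. How do product and reactant stand to each other at the level of the geometry? The calculation arrives at a reaction energy of -0.8 kcal/mol in electronic energy between the separate, relaxed molecules of the two sides at B3LYP-D3(BJ)/def2-SVP in the gas phase. The same order of levels continues with a reaction energy of 1.1 kcal/mol in electronic energy between the separate, relaxed molecules of the two sides at B3LYP/def2-SVP//B3LYP-D3(BJ)/def2-SVP in the gas phase. The change of basis set brings a reaction energy of 0.5 kcal/mol in electronic energy between the separate, relaxed molecules of the two sides at B3LYP-D3(BJ)/def2-TZVP//B3LYP-D3(BJ)/def2-SVP in the gas phase. For the last name, the count stands at a reaction energy of -0.7 kcal/mol in electronic energy between the separate, relaxed molecules of the two sides at PBE0-D3(BJ)/def2-TZVP//B3LYP-D3(BJ)/def2-SVP in the gas phase.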